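The drawing comes first: `[H]/N=[CH:4]\[CH2:7][CH2:8][N:3](C)O>>[CH2:7]=[CH2:8].[H]/N=[CH:4]\[N:3](C)O`.

The forecaster thought at once of a four-center fragmentation. The drawing supports a plain reading of the parts. The chain runs from the imine carbon C4 through the two methylene carbons C7 and C8 to N3, and N3 carries a methyl group and a hydroxyl group. On the right-hand side the two methylene carbons make up ethylene, `[CH2:7]=[CH2:8]`, and the other product is `[H]/N=[CH:4]\[N:3](C)O`, with N3 bonded directly to C4. Bond by bond, N3-C4 forms, C7-C4 breaks, C8-N3 breaks, and C8-C7 rises to a double bond.

The forecaster pictured N3 swinging across from C8 onto C4 as the two old bonds were cut. It reasoned that a four-center shift of this kind would be orbitally unfavourable for a chain of carbons alone. The forecaster argued that N3 would offer a way out through its lone pair. That lone pair should attack the electrophilic imine carbon and start the new bond early. Such an attack should ease part of the forbidden character and bring the barrier under that of an all-carbon analogue. The forecaster thought the hydroxyl on N3 would temper that nucleophilicity, and it judged the help to be limited. Even with that help, the forecaster expected a hard step from the four-center geometry. The transition state was expected to be central in position. The forecaster reasoned that attack by nitrogen would lead the way. That should leave N3-C4 the shorter of the two bonds to nitrogen at the transition state, with C8-N3 stretched beyond it.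

Now for the structure that the calculation actually optimised. The transition state has a single imaginary frequency of 465i cm-1. What does the molecule do as it crosses the top? C8-N3 makes up 49% of the stretching of the three forming and breaking bonds in the imaginary mode, C7-C4 makes up 48% of the stretching of the three forming and breaking bonds in the imaginary mode, and N3-C4 makes up 3% of the stretching of the three forming and breaking bonds in the imaginary mode.

Next come the distances, one bond at a time, beginning with the bond that joins the two halves of the product. The reference for the bond between C4 and N3 is an N3-C4 distance of 1.39 Å at the product end of the path. The optimised geometry has an N3-C4 distance of 1.53 Å at the transition state. The forecast of 1.95 Å for N3-C4 is 0.42 Å longer than the calculated value.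

The other bond to nitrogen is the one that has to go. It starts from a C8-N3 distance of 1.46 Å at the reactant end of the path. The calculation then has a C8-N3 distance of 1.71 Å at the transition state. The forecast of 2.05 Å for C8-N3 is 0.34 Å longer than the calculated value.

The third bond in play is the carbon-carbon bond that ties the ethylene unit to the imine carbon. It opens with a C7-C4 distance of 1.51 Å at the reactant end of the path, and the optimised geometry has a C7-C4 distance of 2.29 Å at the transition state.

Distances on their own give a chemist a feel for the shape, so the next question is how far each bond has travelled. By bond order is meant the Wiberg bond order in the IAO basis, by charge the IAO charge, at B3LYP-D3(BJ)/def2-SVP. The transition state has a bond order of 0.85 for N3-C4 at the transition state, a bond order of 0.64 for C8-N3 and a bond order of 0.29 for C7-C4. The pair of carbons that leaves as ethylene shows a bond order of 1.26 for C8-C7.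

The charges can be read atom by atom as well. For the nitrogen, the calculation has N3 with a charge of -0.10 e at the reactant end of the path, and next to it stands N3 with a charge of 0.11 e at the transition state. For the methylene carbon joined to the imine carbon, the pair is C7 with a charge of -0.27 e at the reactant end of the path and C7 with a charge of -0.51 e at the transition state.

Progress along each bond is the clearest way to compare them. N3-C4 stands at 75% of its change in bond order. C7-C4 stands at 71% of its change in bond order. C8-N3 stands at 36% of its change in bond order. N3-C4 is further along than C8-N3 at the transition state, and at the transition state, C8-N3 is less advanced than C7-C4. The three forming and breaking bonds have made 61% of their change in bond order on average at the transition state. The blind forecast that the transition state would be central does not hold: this is a late transition state. The path has a single stage, and along the path N3-C4 changes before C8-N3.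

That leaves the energy, the number a synthetic chemist asks about before planning anything. Barriers are counted from the minimum at the reactant end of the path; unless something else is named they are given in electronic energy, in the gas phase, at ωB97M-V/def2-TZVP//B3LYP-D3(BJ)/def2-SVP. The step as a whole carries a reaction energy of 17.2 kcal/mol in electronic energy between the minima at the two ends of the path at ωB97M-V/def2-TZVP//B3LYP-D3(BJ)/def2-SVP in the gas phase. How high is the climb to the top? With the saddle point and the minima on both sides kept as optimised at B3LYP-D3(BJ)/def2-SVP, the barrier in electronic energy above the minimum at the reactant end of the path in the gas phase comes to 69.5 kcal/mol at B3LYP-D3(BJ)/def2-SVP, 71.6 kcal/mol at M06-2X/def2-TZVP and 72.8 kcal/mol at ωB97M-V/def2-TZVP. The blind forecast of 57.0 kcal/mol for the barrier in electronic energy above the minimum at the reactant end of the path at ωB97M-V/def2-TZVP//B3LYP-D3(BJ)/def2-SVP in the gas phase lies 15.8 kcal/mol under the calculated value.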